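Start with what you can read off the reactant, `COC(OC)[CH2:3][CH2:1][Se@:2](C)=[O:8]`. Which groups sit on or next to the reacting atoms? Se2 carries a methyl group and the oxygen O8, drawn with a double bond to selenium, and the drawing marks Se2 as a stereocentre. C1 is a methylene carbon that joins Se2 to C3. C3 is a second methylene carbon: it carries H3 and one further hydrogen, and its remaining neighbour is an acetal carbon with two methoxy groups and a hydrogen of its own. So you have one open chain, with selenium at one end and the acetal at the other.

Now the whole reaction as drawn: `COC(OC)[CH2:3][CH2:1][Se@:2](C)=[O:8]>>COC(OC)[CH:3]=[CH2:1].C[Se:2][OH:8]`.

As drawn, from left to right, this step is a selenoxide syn elimination.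

How many molecules are involved? One on the left, two on the right: `[CH2:1]=[CH:3]C(OC)OC` and `C[Se:2][OH:8]`. Five atoms carry the change, namely C3, H3, O8, Se2 and C1. The acetal carbon, its two methoxy groups and the methyl group on selenium sit outside it, and none of their bonds changes.

Which bonds are those, then? Take the hydrogen first. Of the two hydrogens on C3, the one that moves is H3, and the bond H3-C3 breaks. H3 ends up on oxygen, where the new bond H3-O8 forms. The chain is cut at selenium: C1-Se2 breaks. C3-C1 rises to a double bond, and Se2-O8 drops to a single bond.

What is new on the right? The organic product has a terminal double bond, with C1 now a methylene end and C3 bearing the acetal carbon. The selenium product has Se2 holding its methyl group and O8, and O8 bearing the former H3.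

B3LYP-D3(BJ)/def2-SVP for energies, geometries and harmonic frequencies alike, an ideal gas at 298.15 K and 1 atm; in this class one molecule passes through the saddle point, and barriers count from the reactant at its lowest located minimum. Added here are the changes in zero-point energy and thermal enthalpy and the entropy term, which is minus the temperature times the change in entropy. 19.2 kcal/mol in electronic energy, 14.9 kcal/mol in free energy: a correction of -4.3 kcal/mol. By itself the entropy term is -0.4 kcal/mol: on one molecule's way to the saddle point, translation and nearly all rotation stay as they were. 69 reactions counted for the class: a median correction of -3.6 kcal/mol, four in five between -4.3 kcal/mol and -3.0 kcal/mol; here it lies at the lower end of that range. Among these reactions a correction of -3.6 kcal/mol brought the electronic barrier to the one in free energy, within a margin of 0.7 kcal/mol, in at least four cases in five. What the median correction gives here, 15.6 kcal/mol, misses the computed 14.9 kcal/mol by 0.7 kcal/mol: inside the margin.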